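What can be trusted before any calculation? Only the drawing: `C[C:3]([O:4][C@H:6](c1ccc(Cl)cc1)[CH:7]=[CH2:8])=[CH2:5]>>C[C:3](=[O:4])[CH2:5][CH2:8]/[CH:7]=[CH:6]/c1ccc(Cl)cc1`. C3 carries a methyl group and is bonded to O4 and to the methylene end C5. C6 carries a para-chlorophenyl group and is bonded to O4 and to C7, which ends in the methylene carbon C8.

What must change? C5-C8 forms and O4-C6 breaks. C3-O4 rises to a double bond, and C6-C7 rises to a double bond as well. C5-C3 drops to a single bond, and C7-C8 drops to a single bond. The reacting atoms form a ring of six atoms at the transition state, and its shape is a boat. As drawn, from left to right, this step is a Claisen-type [3,3]-sigmatropic rearrangement of an allyl vinyl or allyl aryl ether, sulfide or amine.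

How high should the climb be? The forecaster reasoned that a boat should cost more than a chair by eclipsing and poorer orbital alignment. It expected the methyl group on C3 to lower the barrier a little. It reasoned that the aryl group on C6 should lower the barrier further by delocalizing the character that develops at that benzylic carbon. The chlorine was thought to damp this help only slightly. How far downhill should the step go? The forecaster argued that a carbon-oxygen single bond and a carbon-carbon double bond would be exchanged for a strong carbon-oxygen double bond and a carbon-carbon single bond. The new conjugation with the ring was expected to add to that driving force.

Which barrier is meant, though? Unless something else is named, an energy here is an electronic energy at ωB97M-V/def2-TZVP on geometries from B3LYP-D3(BJ)/def2-SVP in the gas phase and a barrier is counted from the reactant at its lowest located minimum. The calculation finds a barrier that comes to 33.5 kcal/mol in electronic energy above the reactant at its lowest located minimum at ωB97M-V/def2-TZVP//B3LYP-D3(BJ)/def2-SVP in the gas phase. Concerning that climb, the blind forecast of 31.0 kcal/mol for the barrier in electronic energy above the reactant at its lowest located minimum at ωB97M-V/def2-TZVP//B3LYP-D3(BJ)/def2-SVP in the gas phase turned out 2.5 kcal/mol too low.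

Is a bare electronic energy enough? Next on the ladder comes a barrier that comes to 31.9 kcal/mol in electronic energy with zero-point energy above the reactant at its lowest located minimum at ωB97M-V/def2-TZVP//B3LYP-D3(BJ)/def2-SVP in the gas phase. Enthalpy brings a barrier that comes to 31.8 kcal/mol in enthalpy above the reactant at its lowest located minimum at ωB97M-V/def2-TZVP//B3LYP-D3(BJ)/def2-SVP in the gas phase. Free energy enters with a barrier that comes to 31.8 kcal/mol in free energy (harmonic, 1 atm) above the reactant at its lowest located minimum at ωB97M-V/def2-TZVP//B3LYP-D3(BJ)/def2-SVP in the gas phase. Handling the low modes apart brings a barrier that comes to 31.9 kcal/mol in free energy (low modes after Grimme, 1 atm) above the reactant at its lowest located minimum at ωB97M-V/def2-TZVP//B3LYP-D3(BJ)/def2-SVP in the gas phase.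

What does the standard state add? The standard state of a free energy names the concentration at which a dissolved species is counted, just as a gas is counted at a stated pressure. On the molar scale the harmonic treatment yields a barrier that comes to 31.8 kcal/mol in free energy (harmonic, 1 M) above the reactant at its lowest located minimum at ωB97M-V/def2-TZVP//B3LYP-D3(BJ)/def2-SVP in the gas phase. The low-mode treatment on that scale yields a barrier that comes to 31.9 kcal/mol in free energy (low modes after Grimme, 1 M) above the reactant at its lowest located minimum at ωB97M-V/def2-TZVP//B3LYP-D3(BJ)/def2-SVP in the gas phase.

From where is the climb counted? The path begins at a minimum of its own, and from that point the calculation has a barrier that comes to 32.5 kcal/mol in electronic energy above the minimum at the reactant end of the path at ωB97M-V/def2-TZVP//B3LYP-D3(BJ)/def2-SVP in the gas phase.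

Where does the step lead? The path closes on a reaction energy that comes to -24.4 kcal/mol in electronic energy between the minima at the two ends of the path at B3LYP-D3(BJ)/def2-SVP in the gas phase. The same path shows a reaction energy that comes to -22.9 kcal/mol in electronic energy between the minima at the two ends of the path at ωB97M-V/def2-TZVP//B3LYP-D3(BJ)/def2-SVP in the gas phase. The step as a whole has a reaction energy that comes to -21.9 kcal/mol in electronic energy between the reactant and the product, each at its lowest located minimum at ωB97M-V/def2-TZVP//B3LYP-D3(BJ)/def2-SVP in the gas phase. The blind forecast of -23.0 kcal/mol for the reaction energy in electronic energy between the reactant and the product, each at its lowest located minimum at ωB97M-V/def2-TZVP//B3LYP-D3(BJ)/def2-SVP in the gas phase turned out 1.1 kcal/mol too low, which counts as a hit.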